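Chlorine, oxygen, hydrogen and a carbon bearing two methyl groups sit on the reacting atoms of `O=[C:7]=[C:5](Cl)Cl.CC(C)(C(=O)C(F)(F)F)[C:1]#[CH:3]>>CC(C)(C(=O)C(F)(F)F)[C:1]1=[CH:3][C:5](Cl)(Cl)[C:7]1=O`. The step drawn here, read from left to right, is a [2+2] cycloaddition of a ketene with an alkyne to a cyclobutenone.

What does the ketene bring? In `O=[C:7]=[C:5](Cl)Cl`, the central carbon C7 is double-bonded to oxygen and to C5, and C5 bears the two chlorine atoms.

What does the alkyne bring? In `[CH:3]#[C:1]C(C)(C)C(=O)C(F)(F)F`, C3 is the terminal carbon, with one hydrogen atom, and C1 carries the side chain. The side chain begins at a carbon with two methyl groups. That carbon is also bonded to a ketone carbonyl, and the other neighbour of this carbonyl is a trifluoromethyl group.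

What stands on the right? Neither molecule on the left holds a ring, whereas the product `CC(C)(C(=O)C(F)(F)F)C1=CC(Cl)(Cl)C1=O` holds a four-membered ring. This one molecule has two ketone carbonyls, one in the ring and one in the side chain.

Which bonds are new? C5-C3 forms, and C7-C1 forms.

Which of the old bonds change? C5-C7, double in the ketene, drops to a single bond. C1-C3 is triple in the alkyne and double in the product.

What surrounds the reacting atoms on the product side? C5 has four single bonds, two to chlorine and one each to C3 and C7. C7 is the carbonyl carbon of the ring, bonded to C5 and C1.

Electronic energies in the gas phase are used throughout; by reaction energy is meant the difference between the separate, relaxed molecules of the two sides; one set of geometries, optimised at B3LYP-D3(BJ)/def2-SVP, serves both levels.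

The reaction energy of this step is -51.3 kcal/mol at M06-2X/def2-TZVP, -55.5 kcal/mol at ωB97M-V/def2-TZVP, a shift of -4.2 kcal/mol.

In this class, with 108 steps counted, the median shift is -3.8 kcal/mol, with eight of ten between -4.7 kcal/mol and -2.8 kcal/mol; this step, one of those counted, lies inside that span.

Given a further step of the class, its reaction energy at M06-2X/def2-TZVP less 3.8 kcal/mol stands for the one at ωB97M-V/def2-TZVP; 1.0 kcal/mol is the margin, as far as that span reaches from the median; such a margin covers the move from one level to the other and says nothing of the error left at the second.

This step by the rule: -51.3 kcal/mol less 3.8 kcal/mol comes to -55.1 kcal/mol; the value computed at ωB97M-V/def2-TZVP is -55.5 kcal/mol, a gap of 0.4 kcal/mol, inside the margin; without the median shift the two values lie 4.2 kcal/mol apart.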